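`CC(C)(C)[C@@H:4]1[O:5][O:8][O:1][C@H:3]1C`

The bonds at stake are C4-C3, O8-O1, C4-O5 and O1-C3, all labelled in `CC(C)(C)[C@@H:4]1[O:5][O:8][O:1][C@H:3]1C>>C[CH:3]=[O:1].CC(C)(C)/[CH:4]=[O+:5]/[O-:8]`.

The step drawn here, read from left to right, is a cycloreversion of a primary ozonide to a carbonyl oxide and a carbonyl compound.

What is the reactant? It is `CC(C)(C)[C@@H:4]1[O:5][O:8][O:1][C@H:3]1C`, a five-membered ring of two carbons and three oxygens, with the three oxygens in an unbroken chain. C3 is bonded to O1, O1 to O8, O8 to O5, O5 to C4, and C4 back to C3. O8 is the middle oxygen of that chain, and it has only O1 and O5 as neighbours. The reactant as drawn holds no formal charge.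

What sits at the two ring carbons? C3 bears a methyl group and a hydrogen. C4 bears a tert-butyl group and a hydrogen. Both ring carbons are stereocentres as drawn. Each carbon keeps its group and its hydrogen through the step.

Which bonds are lost? Two bonds break, and both belong to the ring. C4-C3 breaks, which is the link between the two carbons. O8-O1 breaks, which is a link within the oxygen chain. No new bond joins two atoms that were apart in the reactant.

Which bonds change their order? C4-O5 rises to a double bond, and O1-C3 rises to a double bond, in the same step.

How does the ring divide? O1 stays on C3, while O5 and O8 stay on C4. The ring is gone, and two open-chain molecules stand in its place. One is `C[CH:3]=[O:1]`, acetaldehyde, with O1 as its terminal carbonyl oxygen. The other is `CC(C)(C)/[CH:4]=[O+:5]/[O-:8]`, the carbonyl oxide, where O5 carries the formal positive charge and O8, now terminal, the formal negative charge.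

In this class one molecule passes through the saddle point; level, geometries and harmonic frequencies: B3LYP-D3(BJ)/def2-SVP, gas phase; both barriers count from the reactant at its lowest located minimum.

Zero-point energy is what a molecule's vibrations keep at absolute zero; a barrier takes in its change from starting point to saddle point.

A correction of -2.0 kcal/mol leads from 18.9 kcal/mol in electronic energy to 16.9 kcal/mol with zero-point energy.

32 reactions counted for the class: a median correction of -2.0 kcal/mol, four in five between -2.3 kcal/mol and -1.8 kcal/mol.

What to try on a further reaction of the class: take off 2.0 kcal/mol, allow a margin of 0.3 kcal/mol; at least four cases in five stayed inside that.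

For this reaction the median correction gives 16.9 kcal/mol, the computed barrier 16.9 kcal/mol: a gap of 0.0 kcal/mol, inside the margin.

How often such an estimate holds was counted on some computed cases of the class; for further cases it may hold less often.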